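The question is how high the barrier of the step `C=[CH:3][C:6](C)(C)[C:2](=C)[CH:4]=O>>C=[C:2]=[C:6](C)C.C=[CH:3][CH:4]=O` comes out at each level of theory used on its saddle point.

C6 is a quaternary carbon. It carries two methyl groups, the vinyl group through C3, and C2. C2 carries a methylene end and the formyl carbon C4. Reading across the arrow, C4-C3 forms. C6-C3 breaks, C2-C4 breaks, and C6-C2 rises to a double bond. The product `C=[CH:3][CH:4]=O` keeps C3 and C4 with the carbonyl oxygen, while the product `C=[C:2]=[C:6](C)C` keeps C2 and C6 with both methyl groups. At the saddle point, C2, C4, C3 and C6 form a ring of four atoms.

The saddle point and the minima on both sides were optimised at B3LYP-D3(BJ)/def2-SVP, and every other level is a single point on those structures. How high is the barrier at the level of the optimisation? What does each single point give? How large is the shift at each of them?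

What follows is electronic energy at B3LYP-D3(BJ)/def2-SVP in the gas phase wherever nothing else is named, with each barrier counted from the minimum at the reactant end of the path. For the level of the optimisation, the calculation arrives at a 78.9 kcal/mol barrier in electronic energy above the minimum at the reactant end of the path at B3LYP-D3(BJ)/def2-SVP in the gas phase. The first single point yields a 79.0 kcal/mol barrier in electronic energy above the minimum at the reactant end of the path at B3LYP/def2-SVP//B3LYP-D3(BJ)/def2-SVP in the gas phase. The second single point, with another functional and another basis set, comes to an 84.5 kcal/mol barrier in electronic energy above the minimum at the reactant end of the path at M06-2X/def2-TZVP//B3LYP-D3(BJ)/def2-SVP in the gas phase. The third stands at an 84.0 kcal/mol barrier in electronic energy above the minimum at the reactant end of the path at ωB97M-V/def2-TZVP//B3LYP-D3(BJ)/def2-SVP in the gas phase.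

Now the reaction energies, in the same order of levels. The step starts with a reaction energy in electronic energy between the minima at the two ends of the path at B3LYP-D3(BJ)/def2-SVP in the gas phase that comes to 27.5 kcal/mol. Next stands a reaction energy in electronic energy between the minima at the two ends of the path at B3LYP/def2-SVP//B3LYP-D3(BJ)/def2-SVP in the gas phase that comes to 24.9 kcal/mol. Then comes a reaction energy in electronic energy between the minima at the two ends of the path at M06-2X/def2-TZVP//B3LYP-D3(BJ)/def2-SVP in the gas phase that comes to 28.2 kcal/mol. The series closes with a reaction energy in electronic energy between the minima at the two ends of the path at ωB97M-V/def2-TZVP//B3LYP-D3(BJ)/def2-SVP in the gas phase that comes to 29.3 kcal/mol.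

What remains is the shift of each single point against the level of the optimisation, again in the order used for the barriers. For the first single point, in electronic energy in the gas phase, the change from B3LYP-D3(BJ)/def2-SVP to B3LYP/def2-SVP//B3LYP-D3(BJ)/def2-SVP moves the barrier, counted from the minimum at the reactant end of the path, by 0.1 kcal/mol, which counts as about the same. For the second, in electronic energy in the gas phase, the change from B3LYP-D3(BJ)/def2-SVP to M06-2X/def2-TZVP//B3LYP-D3(BJ)/def2-SVP raises the barrier, counted from the minimum at the reactant end of the path, by 5.6 kcal/mol. For the third, in electronic energy in the gas phase, the change from B3LYP-D3(BJ)/def2-SVP to ωB97M-V/def2-TZVP//B3LYP-D3(BJ)/def2-SVP raises the barrier, counted from the minimum at the reactant end of the path, by 5.1 kcal/mol.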